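`[CH2:4]=[N+:2]=[N-:7].Clc1cccc(C[C:1]#[CH:9])c1`

Five atoms make up the ring in which the bonds change: C4, N2 and N7 from the diazo compound, C1 and C9 from the alkyne. As drawn, the reaction is `[CH2:4]=[N+:2]=[N-:7].Clc1cccc(C[C:1]#[CH:9])c1>>Clc1cccc(C[C:1]2=[CH:9][N:7]=[N:2][CH2:4]2)c1`. As drawn, from left to right, this step is a 1,3-dipolar cycloaddition of a diazo compound to an alkyne.

The diazo compound `[CH2:4]=[N+:2]=[N-:7]` is a chain of three heavy atoms. C4 carries two hydrogens and a double bond to N2, N2 carries the formal positive charge and a double bond to N7, and N7 carries the formal negative charge. The alkyne `[CH:9]#[C:1]Cc1cccc(Cl)c1` has its triple bond between C1 and C9. C9 is the terminal carbon and bears one hydrogen. A methylene group joins C1 to a benzene ring, and that ring bears a chlorine atom.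

Two bonds form: C4-C1 and N7-C9. They tie the two ends of the chain to the two carbons of the triple bond. The product `Clc1cccc(C[C:1]2=[CH:9][N:7]=[N:2][CH2:4]2)c1` holds a five-membered ring beside the benzene ring. In the drawn product, C4-N2 drops to a single bond and C1-C9 drops to a double bond.

Now follow these atoms along the path from the reactant end. Along the way, unless something else is named, barriers are counted from the complex of the two partners and given in electronic energy, in the gas phase, at B3LYP-D3(BJ)/def2-SVP. For the bonds, by bond order is meant the Wiberg bond order in the IAO basis, by charge the IAO charge.

Look at the pair C4 and C1 and at the pair N7 and C9, the atoms of the two new bonds. 3% into the stretch of the path in which the bonds change, the electronic energy at B3LYP-D3(BJ)/def2-SVP in the gas phase stands at 10.0 kcal/mol above the complex of the two partners; C4-C1 is 2.62 Å long (bond order 0.07), N7-C9 is 2.60 Å long (0.06).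

Where does the transition state lie? 31% of the stretch of the path in which the bonds change lies before the transition state.

How high does it stand? The transition state carries an 18.3 kcal/mol barrier above the complex of the two partners, in electronic energy at B3LYP-D3(BJ)/def2-SVP in the gas phase. Beside it stands a 20.7 kcal/mol barrier above the complex of the two partners, in electronic energy at ωB97M-V/def2-TZVP//B3LYP-D3(BJ)/def2-SVP in the gas phase.

How far have the two forming bonds come at the transition state? Early or late is judged here by the bond orders: on average the two forming bonds have come 27% of their way at the transition state (early under 40%, late over 60%), which makes it early; the place on the way, in per cent of the stretch, is a second measure. The path has a single stage.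

Return to C4-C1 and N7-C9, the two new bonds of the ring. 77% into the stretch of the path in which the bonds change, the electronic energy at B3LYP-D3(BJ)/def2-SVP in the gas phase stands at 20.1 kcal/mol below the complex of the two partners; C4-C1 is 1.63 Å long (bond order 0.93), N7-C9 is 1.89 Å long (0.79). From the point at 77% of that stretch the energy has 29.6 kcal/mol yet to fall to the minimum at the product end of the path. The calculation gives a reaction energy that comes to -49.7 kcal/mol between the minima at the two ends of the path, in electronic energy at B3LYP-D3(BJ)/def2-SVP in the gas phase.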